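I start with the two molecules on the left and what sits on their reacting atoms. One is `O=C(C(F)(F)F)[C:8]#[N+:9][S-:1]`. Its C8 carries a ketone carbonyl, and that carbonyl carries a trifluoromethyl group. C8 is triply bonded to N9, which has the formal plus charge, and S1 at the end of the chain has the formal minus charge. The other is `O=S(=O)(c1ccc(Cl)cc1)[C:5]#[N:2]`. Its C5 is bonded straight to the sulfur of a sulfonyl group, which also holds a chlorophenyl ring, and N2 is the nitrogen of the cyano group. The whole change as drawn is `O=C(C(F)(F)F)[C:8]#[N+:9][S-:1].O=S(=O)(c1ccc(Cl)cc1)[C:5]#[N:2]>>O=C(C(F)(F)F)[c:8]1[n:9][s:1][c:5](S(=O)(=O)c2ccc(Cl)cc2)[n:2]1`.

As drawn, from left to right, this step is a 1,3-dipolar cycloaddition of a nitrile sulfide to a nitrile.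

Two bonds form, C8-N2 and S1-C5. The product carries a five-membered ring, with the ketone and the sulfonyl group each still attached to it.

How high is the climb to the saddle point? In which kind of energy is that height given, and from which starting point is it counted? For a figure to work with: energies are given in electronic energy at ωB97M-V/def2-TZVP//B3LYP-D3(BJ)/def2-SVP in the gas phase, unless something else is named, and a barrier is counted from the separated molecules. The step faces a barrier in electronic energy above the separated molecules at ωB97M-V/def2-TZVP//B3LYP-D3(BJ)/def2-SVP in the gas phase that comes to 2.2 kcal/mol.

Now the other kinds of energy, one at a time. Next in line comes a barrier in electronic energy with zero-point energy above the separated molecules at ωB97M-V/def2-TZVP//B3LYP-D3(BJ)/def2-SVP in the gas phase that comes to 2.9 kcal/mol. The enthalpy of activation is the difference in heat content between the saddle point and the starting point, vibrational and thermal energy included. For this pair the calculation arrives at a barrier in enthalpy above the separated molecules at ωB97M-V/def2-TZVP//B3LYP-D3(BJ)/def2-SVP in the gas phase that comes to 2.6 kcal/mol. The free energy then brings a barrier in free energy (harmonic, 1 atm) above the separated molecules at ωB97M-V/def2-TZVP//B3LYP-D3(BJ)/def2-SVP in the gas phase that comes to 15.8 kcal/mol. A different handling of the soft vibrations leads to a barrier in free energy (low modes after Grimme, 1 atm) above the separated molecules at ωB97M-V/def2-TZVP//B3LYP-D3(BJ)/def2-SVP in the gas phase that comes to 17.4 kcal/mol. The other standard state brings a barrier in free energy (harmonic, 1 M) above the separated molecules at ωB97M-V/def2-TZVP//B3LYP-D3(BJ)/def2-SVP in the gas phase that comes to 13.9 kcal/mol and a barrier in free energy (low modes after Grimme, 1 M) above the separated molecules at ωB97M-V/def2-TZVP//B3LYP-D3(BJ)/def2-SVP in the gas phase that comes to 15.5 kcal/mol.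

The two molecules also form a complex, and that offers a second place to start counting. From there the step has a barrier in electronic energy above the complex of the two partners at ωB97M-V/def2-TZVP//B3LYP-D3(BJ)/def2-SVP in the gas phase that comes to 7.0 kcal/mol. The same start also carries a barrier in free energy (harmonic, 1 atm) above the complex of the two partners at ωB97M-V/def2-TZVP//B3LYP-D3(BJ)/def2-SVP in the gas phase that comes to 10.6 kcal/mol. The level used for the geometries has its own distance between these two zeros. Counted from the complex of the two partners the barrier in electronic energy at B3LYP-D3(BJ)/def2-SVP in the gas phase is 7.2 kcal/mol higher than counted from the separated molecules. Keep basis-set superposition in mind: with a double-zeta basis, partners that sit close use each other's basis functions, so the complex and the saddle point both come out a few kcal/mol too low relative to the separated molecules.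

Where does the step lead? The step has a reaction energy in electronic energy between the minima at the two ends of the path at ωB97M-V/def2-TZVP//B3LYP-D3(BJ)/def2-SVP in the gas phase that comes to -64.5 kcal/mol. The geometry level has a reaction energy in electronic energy between the minima at the two ends of the path at B3LYP-D3(BJ)/def2-SVP in the gas phase that comes to -54.0 kcal/mol.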